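Bonds to account for in `O=[S:1]1(=O)[CH2:5][CH:9]=[CH:4][C:8](c2ccc(Cl)cc2)=[CH:3][CH2:6]1>>O=[S:1]=O.Clc1ccc(/[C:8](=[CH:4]/[CH:9]=[CH2:5])[CH:3]=[CH2:6])cc1`: C5-S1 and C6-S1, the two that break.

The step drawn here, read from left to right, is a cheletropic loss of sulfur dioxide from a 2,7-dihydrothiepine 1,1-dioxide to a hexa-1,3,5-triene whose middle double bond is cis along the chain.

The reactant `O=[S:1]1(=O)[CH2:5][CH:9]=[CH:4][C:8](c2ccc(Cl)cc2)=[CH:3][CH2:6]1` is a seven-membered ring of six carbons and one sulfur. S1 sits in the ring between two methylene carbons, C5 and C6, and carries two doubly bonded oxygens. Going from C5, the ring runs through a double bond between C9 and C4, then the single bond C4-C8, then a second double bond between C8 and C3, and C3 closes back to S1 through C6. C8 carries the para-chlorophenyl group; C3, C4 and C9 each bear one hydrogen. The sulfur leaves as `O=[S:1]=O`, holding its two oxygens. What is new in the triene `[CH2:5]=[CH:9]/[CH:4]=[C:8](\[CH:3]=[CH2:6])c1ccc(Cl)cc1` is the run of bonds along the open chain: C5-C9, C4-C8 and C3-C6 each rise to a double bond, and C9-C4 and C8-C3 each drop to a single bond. C5 and C6 are now the methylene ends of the open chain, with S1 gone from both, and C8 bears the para-chlorophenyl group on the middle double bond.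

Geometries from B3LYP-D3(BJ)/def2-SVP; on them electronic energies in the gas phase, barriers from the reactant at its lowest located minimum. At M06-2X/def2-TZVP this step's barrier is 37.3 kcal/mol, at ωB97M-V/def2-TZVP 40.1 kcal/mol: a move by +2.8 kcal/mol. In its class, 109 steps computed alike, the same change comes to +2.7 kcal/mol in the median and to between +2.5 kcal/mol and +3.0 kcal/mol in eight of ten: this step lies inside that span. With the median of the class added, the barrier at M06-2X/def2-TZVP met the one at ωB97M-V/def2-TZVP within 0.3 kcal/mol in eight of ten or more of the counted steps; the same sum and allowance serve for a next step computed alike. This step's own barriers, 37.3 kcal/mol at M06-2X/def2-TZVP and 40.1 kcal/mol at ωB97M-V/def2-TZVP, differ by 2.8 kcal/mol; adding the median gives 40.0 kcal/mol and leaves 0.1 kcal/mol: within the allowance. This step is itself among the 109 steps counted.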